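Let us start with the bonds. Two molecules meet: the silyl diazo compound `C[Si](C)(C)[CH:7]=[N+:3]=[N-:2]` and the methylcyclopropene `C[C:5]1=[CH:1]C1`. In the diazo partner C7 carries the trimethylsilyl group and is joined to N3, and N3 is joined to the terminal N2. In the three-membered ring C5 carries the methyl group and C1 carries a hydrogen. C7 and N2 are the two ends that attach to the ring carbons.

The fork has two levels. On path 1 and path 2 the bonds C7-C5 and N2-C1 form. On path 3 and path 4 the partners are swapped, and C7-C1 and N2-C5 form. On each of the four paths C5-C1 drops to a single bond, and C7-N3 drops to a single bond as well. Within each pair the bonds are the same, and the two products differ in the configuration at C7, the carbon with the silyl group. We write them side by side: `C[C@@]12C[C@@H]1N=N[C@@H]2[Si](C)(C)C` for path 1, `C[C@@]12C[C@@H]1N=N[C@H]2[Si](C)(C)C` for path 2, `C[C@]12C[C@H]1[C@H]([Si](C)(C)C)N=N2` for path 3 and `C[C@]12C[C@H]1[C@@H]([Si](C)(C)C)N=N2` for path 4. At every saddle point the reacting atoms form a ring of five atoms.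

What do we want to know? How far have the two new bonds come at each transition state? How high is each barrier from the common zero? Does the reaction energy go along with it?

We take the bonds to begin with, and for that we need a convention: bond orders are Wiberg bond orders in the IAO basis, at B3LYP-D3(BJ)/def2-SVP. On the first member, C7-C5 has made 31% of its change in bond order at the transition state of path 1, and N2-C1 has made 25% of its change in bond order. For its partner with the other configuration at C7, C7-C5 has made 30% of its change in bond order at the transition state of path 2, and N2-C1 has made 26% of its change in bond order. The computed verdict on that pair of bonds is that C7-C5 and N2-C1 are about equally far along at the transition state of path 2. Now we swap the attachment. There C7-C1 has made 30% of its change in bond order at the transition state of path 3, and N2-C5 has made 24% of its change in bond order. For the fourth member, on average the two forming bonds stand at 27% of their change in bond order at the transition state of path 4. As for where the saddle points lie along the way, the transition state is early in all four paths.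

Now the energies, and again a convention before any value goes on the board: energies are given in electronic energy at ωB97M-V/def2-TZVP//B3LYP-D3(BJ)/def2-SVP in the gas phase, unless something else is named, and a barrier is counted from the separated molecules. Path 1 has a barrier on path 1 of 14.0 kcal/mol in electronic energy above the separated molecules at ωB97M-V/def2-TZVP//B3LYP-D3(BJ)/def2-SVP in the gas phase. Path 2 comes to a barrier on path 2 of 14.9 kcal/mol in electronic energy above the separated molecules at ωB97M-V/def2-TZVP//B3LYP-D3(BJ)/def2-SVP in the gas phase. Setting these two side by side, the barrier in electronic energy above the separated molecules at ωB97M-V/def2-TZVP//B3LYP-D3(BJ)/def2-SVP in the gas phase on path 1, 14.0 kcal/mol, and that on path 2, 14.9 kcal/mol, are about the same. Path 3 shows a barrier on path 3 of 12.6 kcal/mol in electronic energy above the separated molecules at ωB97M-V/def2-TZVP//B3LYP-D3(BJ)/def2-SVP in the gas phase, and for its sibling we find that the barrier in electronic energy above the separated molecules at ωB97M-V/def2-TZVP//B3LYP-D3(BJ)/def2-SVP in the gas phase of path 4 and that of path 3 lie 0.7 kcal/mol apart, which counts as about the same. In the calculation, path 3 and path 4 lie too close to name a winner.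

Next we compare across the fork, from one attachment to the other. For the one pair, going from path 3 to path 1 raises the barrier in electronic energy above the separated molecules at ωB97M-V/def2-TZVP//B3LYP-D3(BJ)/def2-SVP in the gas phase by 1.4 kcal/mol, from 12.6 kcal/mol to 14.0 kcal/mol. For the other pair, the barrier in electronic energy above the separated molecules at ωB97M-V/def2-TZVP//B3LYP-D3(BJ)/def2-SVP in the gas phase on path 2, 14.9 kcal/mol, is higher than that on path 4, 13.3 kcal/mol. Over all four members we have a range of 2.3 kcal/mol between the lowest and the highest value of the barrier in electronic energy above the separated molecules at ωB97M-V/def2-TZVP//B3LYP-D3(BJ)/def2-SVP in the gas phase in the series.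

What remains is the product side. The four products contain the same fused rings, with the methyl group at a ring fusion carbon in each. The computed values run as follows, in rising order of the reaction energy in electronic energy between the separate, relaxed molecules of the two sides at ωB97M-V/def2-TZVP//B3LYP-D3(BJ)/def2-SVP in the gas phase: path 3, -57.5 kcal/mol, and path 4, -56.6 kcal/mol, about the same; path 1, -55.5 kcal/mol, and path 2, -54.7 kcal/mol, about the same. Does the reaction energy go along with the barrier here?

Among the four paths, in every pair that differs in both, the lower barrier in electronic energy above the separated molecules at ωB97M-V/def2-TZVP//B3LYP-D3(BJ)/def2-SVP in the gas phase goes with the lower reaction energy between the separate, relaxed molecules of the two sides.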